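Could you tell me how much the barrier of this step depends on the level of theory?

Let us begin with the structures, `[CH3:4][OH:7].CC(C)(c1cccc(Cl)c1)[CH:9]=[O:6]>>[CH2:4]=[O:7].CC(C)(c1cccc(Cl)c1)[CH2:9][OH:6]`, and see what sits on the reacting atoms. C4 carries three hydrogens, one of them H4, and is bonded to O7, which holds H7. C9 is the carbon of a carbonyl group, doubly bonded to O6. It bears one hydrogen of its own and, next to it, a carbon with two methyl groups and a benzene ring that carries a chlorine. Reading across the arrow, you can see that two bonds form, H4-C9 and H7-O6, and two break, H4-C4 and O7-H7. Meanwhile C4-O7 rises to a double bond, and C9-O6 drops to a single bond.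

As drawn, from left to right, this step is an uncatalysed transfer of two hydrogens from an alcohol to a carbonyl group.

The saddle point and the minima on both sides were optimised at B3LYP-D3(BJ)/def2-SVP, and every other level is a single point on those geometries. Before any energy, here is the convention: the level is B3LYP-D3(BJ)/def2-SVP in the gas phase and the energies are given in electronic energy, unless something else is named; a barrier is counted from the separated molecules.

Now your question can be put in two parts. How high is the saddle point of this step, and what does its height come to at each of the other levels?

The calculation starts from a 21.5 kcal/mol barrier in electronic energy above the separated molecules at B3LYP-D3(BJ)/def2-SVP in the gas phase. A change of basis set alone brings a 27.1 kcal/mol barrier in electronic energy above the separated molecules at B3LYP-D3(BJ)/def2-TZVP//B3LYP-D3(BJ)/def2-SVP in the gas phase. With another functional on the original basis set, we have a 19.3 kcal/mol barrier in electronic energy above the separated molecules at PBE0-D3(BJ)/def2-SVP//B3LYP-D3(BJ)/def2-SVP in the gas phase. The remaining two levels share a third functional, and the first of them has a 25.2 kcal/mol barrier in electronic energy above the separated molecules at ωB97X-D/def2-SVP//B3LYP-D3(BJ)/def2-SVP in the gas phase. The second, with its own basis set, has a 29.8 kcal/mol barrier in electronic energy above the separated molecules at ωB97X-D/6-311+G(d,p)//B3LYP-D3(BJ)/def2-SVP in the gas phase.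

Now look at the two ends of the step. How do the two sides stand against each other? In the same order of levels, the first figure is a reaction energy in electronic energy between the separate, relaxed molecules of the two sides at B3LYP-D3(BJ)/def2-SVP in the gas phase that comes to 4.2 kcal/mol. Beside it stands a reaction energy in electronic energy between the separate, relaxed molecules of the two sides at B3LYP-D3(BJ)/def2-TZVP//B3LYP-D3(BJ)/def2-SVP in the gas phase that comes to 5.4 kcal/mol. The next level has a reaction energy in electronic energy between the separate, relaxed molecules of the two sides at PBE0-D3(BJ)/def2-SVP//B3LYP-D3(BJ)/def2-SVP in the gas phase that comes to 4.3 kcal/mol. Then comes a reaction energy in electronic energy between the separate, relaxed molecules of the two sides at ωB97X-D/def2-SVP//B3LYP-D3(BJ)/def2-SVP in the gas phase that comes to 3.8 kcal/mol. The list closes with a reaction energy in electronic energy between the separate, relaxed molecules of the two sides at ωB97X-D/6-311+G(d,p)//B3LYP-D3(BJ)/def2-SVP in the gas phase that comes to 4.3 kcal/mol.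

That leaves the direct answer to what you asked. How far does each barrier stand from the one at the geometry's own level? Take the levels once more as before. In electronic energy in the gas phase, the change from B3LYP-D3(BJ)/def2-SVP to B3LYP-D3(BJ)/def2-TZVP//B3LYP-D3(BJ)/def2-SVP raises the barrier, counted from the separated molecules, by 5.6 kcal/mol. For the next level, in electronic energy in the gas phase, the change from B3LYP-D3(BJ)/def2-SVP to PBE0-D3(BJ)/def2-SVP//B3LYP-D3(BJ)/def2-SVP lowers the barrier, counted from the separated molecules, by 2.2 kcal/mol. On the third, in electronic energy in the gas phase, the change from B3LYP-D3(BJ)/def2-SVP to ωB97X-D/def2-SVP//B3LYP-D3(BJ)/def2-SVP raises the barrier, counted from the separated molecules, by 3.6 kcal/mol. And for the last one, in electronic energy in the gas phase, the change from B3LYP-D3(BJ)/def2-SVP to ωB97X-D/6-311+G(d,p)//B3LYP-D3(BJ)/def2-SVP raises the barrier, counted from the separated molecules, by 8.3 kcal/mol.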